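In `C=C[CH:8]=[C:7]=O.CCO[CH:3]=[CH2:5]>>C=C[C@@H:8]1[C:7](=O)[C@@H:3](OCC)[CH2:5]1`, a vinyl group sits on C8 and an ethoxy group sits on C3, while C7 carries the ketene oxygen and C5 is a bare methylene end. The step drawn here, read from left to right, is a [2+2] cycloaddition of a ketene with an alkene to a cyclobutanone.

Left partner, `C=C[CH:8]=[C:7]=O`: a chain of four carbons capped by one oxygen. C7 is the central ketene carbon, double-bonded to C8 on one side and to oxygen on the other, and it bears no hydrogen. C8 bears one hydrogen plus the vinyl group, whose own double bond stands one single bond away from C8. Right partner, `[CH2:5]=[CH:3]OCC`, is ethyl vinyl ether: C3 bears one hydrogen and the ethoxy oxygen, C5 bears two hydrogens, and a double bond joins C3 to C5.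

Now the connections. Two bonds form between the partners. C8-C5 forms, joining the vinyl-bearing carbon to the methylene end. C7-C3 forms, joining the ketene centre to the ethoxy-bearing carbon. C8-C7 drops to a single bond, and C3-C5 drops to a single bond. Every atom of both partners ends up in the product, and the vinyl group and the ethyl chain are drawn unchanged on the right-hand side. New in the product is a four-membered carbon ring. Its carbonyl group sits at C7, and C8 and C3 are now stereocentres, C8 bearing hydrogen and the vinyl group, C3 bearing hydrogen and the ethoxy group.

Both barriers are electronic energies in the gas phase, counted from the separated molecules, on geometries from B3LYP-D3(BJ)/def2-SVP. 21.1 kcal/mol at B3LYP-D3(BJ)/def2-SVP, 28.0 kcal/mol at ωB97M-V/def2-TZVP: this step's barrier moves by +6.9 kcal/mol between the two. Among the 86 steps of its class computed alike the median move is +5.5 kcal/mol; between +4.8 kcal/mol and +6.7 kcal/mol lie eight of ten: this step lies over the upper end of that span. A next step of this class computed alike: its barrier at B3LYP-D3(BJ)/def2-SVP plus the class's median, give or take 1.2 kcal/mol, is what to expect at ωB97M-V/def2-TZVP: it held in eight of ten or more of these steps. For this step the sum did not come within the allowance: 26.6 kcal/mol, 1.4 kcal/mol from its barrier at ωB97M-V/def2-TZVP.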